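Let us start at the board with the reaction as drawn, `Cl[C:9]([CH:2]=[C:5]=[O:3])=[O:4].C[C:1](c1cccc(C(F)(F)F)c1)=[O:7]>>C[C@@:1]1(c2cccc(C(F)(F)F)c2)[O:4][C:9](Cl)=[CH:2][C:5](=[O:3])[O:7]1`. On the left partner, C9 carries the chlorine and the doubly bonded O4, and it is joined to the methine carbon C2. Next to C2 sits the ketene carbon C5, with O3 on it. On the right partner, C1 carries a methyl group and an aryl ring that bears a trifluoromethyl group, and O7 is its carbonyl oxygen. As drawn, from left to right, this step is a [4+2] cycloaddition of an alpha-oxoketene with a carbonyl compound to a 1,3-dioxin-4-one. Two bonds form, O4-C1 and C5-O7. The product as drawn holds a six-membered ring with two oxygens in it. As drawn, C9-C2 rises to a double bond, while O4-C9, C2-C5 and C1-O7 each drops to a single bond.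

From these structures the forecaster reasoned that the ketene carbon C5 should be strongly electrophilic and that O7 should be the only good nucleophile present. The first motion should then be O7 reaching toward C5, and positive charge should build at C1. The forecaster expected O4 to swing in and close onto C1 only then, with C5-O7 well ahead of O4-C1. The forecaster thought that closure would meet no real barrier of its own, so it expected one stage through a single transition state. The forecaster argued that an aryl ketone would be a poor dienophile and that the trifluoromethyl group would weaken O7 as a nucleophile. The barrier above the weakly bound complex should show that. The forecaster judged that the transition state would be central, with C5-O7 partly formed and O4-C1 still long.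

We now follow the path from the reactant end. What follows is electronic energy at B3LYP-D3(BJ)/def2-SVP in the gas phase wherever nothing else is named, with each barrier counted from the complex of the two partners. Bond orders are Wiberg bond orders in the IAO basis. We put our chalk on C5-O7 and O4-C1. At 1% of the stretch of the path in which the bonds change the electronic energy at B3LYP-D3(BJ)/def2-SVP in the gas phase is 7.0 kcal/mol above the complex of the two partners, with O4-C1 at 2.58 Å (bond order 0.02), C5-O7 at 2.38 Å (0.08).

Do C5-O7 and O4-C1 change together or one after the other? The blind forecast that C5-O7 would change before O4-C1 along the path holds: along the path C5-O7 changes before O4-C1. C5-O7 is half changed at 52% of the stretch of the path in which the bonds change, and O4-C1 is half changed at 76% of that stretch. The blind forecast that the path would run in one stage holds: along the path the bonds change in one stage.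

Where does the transition state lie? The transition state lies at 51% of the stretch of the path in which the bonds change. For its position on the path, the blind forecast that the transition state would be central does not hold: judged by how far the bond changes have come, the transition state is early.

Now the height of the barrier: the calculation gives a barrier in electronic energy above the complex of the two partners at B3LYP-D3(BJ)/def2-SVP in the gas phase that comes to 10.3 kcal/mol. Beside it stands a barrier in electronic energy above the complex of the two partners at ωB97M-V/def2-TZVP//B3LYP-D3(BJ)/def2-SVP in the gas phase that comes to 11.5 kcal/mol. The blind forecast of 17.0 kcal/mol for the barrier in electronic energy above the complex of the two partners at B3LYP-D3(BJ)/def2-SVP in the gas phase came out 6.7 kcal/mol too high.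

We put the chalk on C5-O7 and O4-C1 once more. At 51% of the stretch of the path in which the bonds change the electronic energy at B3LYP-D3(BJ)/def2-SVP in the gas phase is 10.3 kcal/mol above the complex of the two partners, with O4-C1 at 2.26 Å (bond order 0.12), C5-O7 at 1.75 Å (0.46). At 51% of that stretch the path is not yet at its end: the energy there lies 17.4 kcal/mol above the minimum at the product end of the path. For the step as a whole we have a reaction energy in electronic energy between the minima at the two ends of the path at B3LYP-D3(BJ)/def2-SVP in the gas phase that comes to -7.1 kcal/mol.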